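`O=[c:9]1[o:6][c:7](-c2ccc(Cc3ccccc3)o2)[n:8][s:5]1`

C7-O6 and S5-C9 are the two bonds that have to break in `O=[c:9]1[o:6][c:7](-c2ccc(Cc3ccccc3)o2)[n:8][s:5]1>>O=[C:9]=[O:6].c1ccc(Cc2ccc([C:7]#[N+:8][S-:5])o2)cc1`. As drawn, from left to right, this step is a loss of carbon dioxide from a 1,3,4-oxathiazol-2-one to a nitrile sulfide. No pair of atoms that starts apart ends up bonded, and what has to be made is extra bond order in two links already present, C9-O6 and C7-N8.

Start with the starting material, `O=[c:9]1[o:6][c:7](-c2ccc(Cc3ccccc3)o2)[n:8][s:5]1`. Its core is a five-membered ring, and walking round it gives C9, O6, C7, N8, S5 and back to C9: two carbons, one oxygen, one nitrogen and one sulfur. C9 is a carbonyl carbon, with an oxygen outside the ring and O6 and S5 as its ring neighbours. C7 stands between O6 and N8 and carries the ring's one substituent, a furan joined through a carbon next to the furan oxygen. The carbon on the other side of that furan oxygen carries a benzyl group, a methylene linked to a phenyl ring. N8 and S5 carry no substituent. No bond in the furan or the benzyl group is on the list of changes.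

Breaking C7-O6 and S5-C9 opens the five-membered ring at two places and leaves two fragments. One is `O=[C:9]=[O:6]`, where C9-O6 rises to a double bond and C9 bears two doubly bonded oxygens. The other is `[S-:5][N+:8]#[C:7]c1ccc(Cc2ccccc2)o1`, an open chain with a triple bond at C7-N8, a positive formal charge on N8 and a negative formal charge on S5, the chain's end atom.

The geometries come from B3LYP-D3(BJ)/def2-SVP; the barriers, electronic energies in the gas phase, count from the reactant at its lowest located minimum. 41.8 kcal/mol at M06-2X/def2-TZVP, 42.7 kcal/mol at ωB97M-V/def2-TZVP: this step's barrier moves by +0.9 kcal/mol between the two. Of its class 170 steps are computed alike: for them that move has a median of +1.1 kcal/mol, and eight of ten lie between +0.7 kcal/mol and +1.2 kcal/mol: this step lies inside that span. A next step of this class computed alike: its barrier at M06-2X/def2-TZVP plus the class's median, give or take 0.4 kcal/mol, is what to expect at ωB97M-V/def2-TZVP: it held in eight of ten or more of these steps. For this step too the sum came within the allowance: 42.9 kcal/mol, 0.2 kcal/mol from its barrier at ωB97M-V/def2-TZVP; without the median added the miss is 0.9 kcal/mol; this step is one of the 170 steps counted.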